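`CC(C)[C:5]#[CH:8].Cl[B:3](Cl)[Cl:4]>>CC(C)/[C:5](=[CH:8]/[B:3](Cl)Cl)[Cl:4]`

`C[C:5]#[CH:8].Cl[B:3](Cl)[Cl:4]>>C/[C:5](=[CH:8]/[B:3](Cl)Cl)[Cl:4]`

Taken from left to right as drawn, the one reaction is a haloboration of an alkyne, boron and the halogen adding to one side over four centres and so is the other.

Both reactions start from the same reagent and the same kind of partner. The left-hand side of the isopropyl member and of the methyl member holds boron trichloride and a terminal alkyne, two separate molecules, with hydrogen on C8 and the alkyl group on C5. The right-hand side of each is one molecule, an alkene in which C8 carries the boron atom B3 with its two other chlorines, and C5 carries Cl4. Two bonds are there that the left-hand side lacks: C8-B3 and C5-Cl4. The B3-Cl4 bond is gone. C8-C5, drawn triple on the left, is drawn double on the right. The one group that differs is the alkyl group: isopropyl in the isopropyl member, methyl in the methyl member. On each side of each reaction it sits directly on C5, an atom whose bonds change.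

The four numbers rest on the structures optimised in the gas phase; lower means more negative or less positive, and a lower member is named only where the two differ by more than 1.0 kcal/mol; the level B3LYP-D3(BJ)/def2-SVP and electronic energy are common to the four reaction energies; one definition serves both members: right-hand side less left-hand side, taken between the separate, relaxed molecules of the two sides.

The reaction energies in the gas phase are -24.3 kcal/mol (the isopropyl member) and -22.7 kcal/mol (the methyl member); the isopropyl member's reaction energy is the lower of the two, by 1.6 kcal/mol.

In a conductor-like polarizable continuum model of acetonitrile the reaction energy of the isopropyl member is -23.3 kcal/mol and that of the methyl member -21.8 kcal/mol; the two differ by 1.5 kcal/mol, with the isopropyl member the lower.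

Run the methyl member's reaction forwards and the isopropyl member's backwards, on paper: the energy of that exchange is the methyl member's reaction energy less the isopropyl member's.

The step from the gas phase to the conductor-like model of acetonitrile changes the reaction energy of the isopropyl member by +1.0 kcal/mol and that of the methyl member by +0.9 kcal/mol; the difference between the two changes by 0.1 kcal/mol, from +1.6 kcal/mol to +1.5 kcal/mol.

For this class the count runs over 33 pairs, which draw on 38 reactions: a reaction energy shifts by 1.1 kcal/mol in the median, a difference by 0.4 kcal/mol (sizes only); eight in ten differences change by 0.6 kcal/mol at most; a lower member can be named in the gas phase in 23 pairs: in the conductor-like model of acetonitrile the same member is lower in 22, the other in none, and the call is too close in 1; this pair was itself counted.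

On a further pair from this class, take the difference as it stands in the gas phase and use that value in the conductor-like model of acetonitrile: eight pairs out of ten stay within 0.6 kcal/mol; of the 23 ranked pairs the ranking survives in 22; for a single reaction energy the median shift is 1.1 kcal/mol, two times the difference's 0.4 kcal/mol or more; the 0.6 kcal/mol reflects how the differences scatter, not how accurate the continuum model is.

Held against that rule, this pair's difference changes by 0.1 kcal/mol, within the rule's 0.6 kcal/mol; the ranking is the same both times: the isopropyl member lies lower in the gas phase and in the conductor-like model of acetonitrile.

How often such an estimate holds was counted on some computed cases of the class; for further cases it may hold less often.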